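`c1cc([C:5]2=[CH:9][CH2:8]O[CH2:7]2)ccn1`

Which bonds have to be made and broken among H8, H7, C7 and C8 in `c1cc([C:5]2=[CH:9][CH2:8]O[CH2:7]2)ccn1>>c1cc(-[c:5]2[cH:9][cH:8]o[cH:7]2)ccn1.[H][H]`?

As drawn, from left to right, this step is a loss of dihydrogen from a five-membered ring (a 1,4-elimination across the ring).

What is the reactant? It is a dihydrofuran, a five-membered ring that reads C5, C9, C8, oxygen, C7 and back to C5. The ring oxygen carries no label. One double bond stands in the ring, between C5 and C9. C5 carries a pyridine ring, joined through the pyridine carbon opposite the nitrogen, and C9 carries one hydrogen. The ring oxygen is bonded to C7 and to C8, and each of these two carbons carries two hydrogens. H7 is one of the pair on C7, and H8 is one of the pair on C8.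

Which bonds to hydrogen change? H7-C7 breaks, and C8-H8 breaks. H7-H8 forms, and it joins two hydrogens drawn on different carbons, the two ring carbons bonded to the oxygen.

What changes among the ring carbons? C7-C5 rises to a double bond. C9-C8 rises to a double bond. C5-C9 drops to a single bond. The ring still has five atoms, and the pyridine ring is still bonded to C5.

What are the products? One is `c1cc(-[c:5]2[cH:9][cH:8]o[cH:7]2)ccn1`, a furan ring with the pyridine ring on C5, in which C7 and C8 now bear one hydrogen each. The other is `[H][H]`, the dihydrogen molecule made from H8 and H7.

Both barriers count from the reactant at its lowest located minimum, at B3LYP-D3(BJ)/def2-SVP in the gas phase, with geometries and harmonic frequencies of that level; in this class one molecule passes through the saddle point.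

The energy that vibrations keep at absolute zero, the zero-point energy, differs between starting point and saddle point: that difference is added.

51.2 kcal/mol in electronic energy, 46.7 kcal/mol with zero-point energy: a correction of -4.5 kcal/mol.

In the 159 reactions counted for this class the median correction is -4.6 kcal/mol, four in five from -5.1 kcal/mol to -4.5 kcal/mol.

A margin of 0.5 kcal/mol around the electronic barrier less 4.6 kcal/mol took in at least four in five of these reactions: keep it for a further reaction.

What the median correction gives here, 46.6 kcal/mol, misses the computed 46.7 kcal/mol by 0.1 kcal/mol: inside the margin.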